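Seeing `CNC(=O)C(=O)CO` on one side and `[C-]#[O+]` with `CNC(=O)CO` on the other, the forecaster pictured a ketone carbon leaving as a small molecule while its neighbour shifts across. In the labelled form, `CN[C:2](=O)[C:3](=[O:1])[CH2:5]O>>[O+:1]#[C-:3].CN[C:2](=O)[CH2:5]O`, the atoms that matter are the amide carbon C2, the ketone carbon C3 with its oxygen O1, and the hydroxymethyl carbon C5. C5-C2 forms, C5-C3 breaks, and C2-C3 breaks. The three carbons make a ring of three atoms at the transition state, and no outside partner takes part.

How costly should such a shift be? The forecaster reasoned that two strong bonds to C3 would have to be given up before the departing fragment could draw any benefit from its tightened bond to O1. It also thought that the migrating carbon would have to bridge two centres in an awkward arrangement. The forecaster argued that the amide nitrogen would feed electron density into its carbonyl group, so that C2 would be a poor place for C5 to land. The hydroxyl group on C5 was expected to give the bridging carbon only weak support. From these points the forecaster concluded that the barrier should be a costly one for a closed-shell molecule in the gas phase.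

What should the saddle point look like? The forecaster assumed that the step would cost energy overall, since a carbon-carbon bond would be traded for a weaker bonding situation. It reasoned that the transition state should therefore be late, with C3 already separated from both carbon neighbours. C5-C3 was expected to be the longer of the two breaking bonds, and C2-C3 was expected to stand beyond the length of a normal single bond.

Now to the geometry of the optimised structures, bond by bond. The migrating carbon starts from C5-C3 at 1.53 Å at the reactant end of the path, and the saddle point has C5-C3 at 2.34 Å at the transition state. For this distance, the forecast of 2.15 Å for C5-C3 is 0.19 Å shorter than the calculated value.

The other bond to C3 comes next. The calculation starts it from C2-C3 at 1.55 Å at the reactant end of the path and finds C2-C3 at 1.44 Å at the transition state. The forecast of 1.95 Å for C2-C3 is 0.51 Å longer than the calculated value.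

The new bond closes the triangle: the saddle point shows C5-C2 at 2.08 Å, on the way to C5-C2 at 1.53 Å at the product end of the path. The structure carries a single imaginary frequency of 396i cm-1, and C5-C2 makes up 55% of the stretching of the three forming and breaking bonds in the imaginary mode.

How high is the climb? A word on conventions: the level is ωB97M-V/def2-TZVP//B3LYP-D3(BJ)/def2-SVP in the gas phase and the energies are given in electronic energy, unless something else is named; a barrier is counted from the minimum at the reactant end of the path. The step has a barrier in electronic energy above the minimum at the reactant end of the path at ωB97M-V/def2-TZVP//B3LYP-D3(BJ)/def2-SVP in the gas phase that comes to 71.6 kcal/mol. On the height, the blind forecast of 62.0 kcal/mol for the barrier in electronic energy above the minimum at the reactant end of the path at ωB97M-V/def2-TZVP//B3LYP-D3(BJ)/def2-SVP in the gas phase lies 9.6 kcal/mol under the calculated value.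

How far have the bonds come at the top? To fix the terms, the bond orders are of Wiberg's kind, in the IAO basis and the charges are IAO charges, at B3LYP-D3(BJ)/def2-SVP. Bond by bond, C5-C3 has made 74% of its change in bond order at the transition state, while C5-C2 has made 35% of its change in bond order. For the remaining bond, C2-C3 has made -20% of its change in bond order. Over the set, the three forming and breaking bonds have made 30% of their change in bond order on average. As to where the saddle point lies on the path, the blind forecast that the transition state would be late does not hold: this is an early transition state.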